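Six reacting atoms form the ring in which the bonds change at the saddle point, and the step that contains them is `Cl[C:6]1=[CH:1]C[CH:9]=[CH:5]1.c1coc([CH:7]=[O:3])n1>>Cl[C:6]1=[CH:5][C@@H:9]2C[C@H:1]1[C@H:7](c1ncco1)[O:3]2`. What has to be known about that ring? In `Cl[C:6]1=[CH:1]C[CH:9]=[CH:5]1`, C1 carries a double bond to C6, and C6 bears the chlorine. C6 is joined to C5, and C5 carries a double bond to C9. A methylene carbon between C1 and C9 closes the five-membered ring. In `[O:3]=[CH:7]c1ncco1`, C7 and O3 share a double bond, and C7 stands on the carbon between the oxygen and the nitrogen of a second five-membered ring. The step drawn here, read from left to right, is a hetero-Diels-Alder reaction of a diene with a heterodienophile.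

The drawn product settles the bookkeeping. C1-C7 forms, and C9-O3 forms. C6-C5 rises to a double bond. C1-C6 drops to a single bond, C5-C9 drops to a single bond, and C7-O3 drops to a single bond. The ring at the saddle point runs through C1, C6, C5, C9, O3 and C7, and the transition state is endo.

Where does that structure come from? The saddle point and the minima on both sides were optimised at B3LYP-D3(BJ)/def2-SVP in gas phase, and each other level named here is a single point on those geometries. A careful reader now has three questions. What does B3LYP-D3(BJ)/6-31G(d) do to the barrier? What does M06-2X/6-311+G(d,p) do to it? And what does ωB97M-V/def2-TZVP do?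

A number needs its terms: energies are given in electronic energy at B3LYP-D3(BJ)/def2-SVP in the gas phase and a barrier is counted from the separated molecules, unless something else is named. The first move keeps the functional and exchanges the basis set. From B3LYP-D3(BJ)/def2-SVP to B3LYP-D3(BJ)/6-31G(d)//B3LYP-D3(BJ)/def2-SVP the barrier, counted from the separated molecules, moves by 0.0 kcal/mol: the two values count as about the same; both barriers are in electronic energy in the gas phase. The second move exchanges functional and basis set at once. With B3LYP-D3(BJ)/def2-SVP as the reference, M06-2X/6-311+G(d,p)//B3LYP-D3(BJ)/def2-SVP gives a barrier, counted from the separated molecules, that is 2.1 kcal/mol higher, in electronic energy in the gas phase. The third move again exchanges both. With B3LYP-D3(BJ)/def2-SVP as the reference, ωB97M-V/def2-TZVP//B3LYP-D3(BJ)/def2-SVP gives a barrier, counted from the separated molecules, that is 3.0 kcal/mol higher, in electronic energy in the gas phase.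

A shift still leaves open the height itself, so what is the barrier at each level? The geometry's own level gives a 12.7 kcal/mol barrier in electronic energy above the separated molecules at B3LYP-D3(BJ)/def2-SVP in the gas phase. The first single point gives a 12.7 kcal/mol barrier in electronic energy above the separated molecules at B3LYP-D3(BJ)/6-31G(d)//B3LYP-D3(BJ)/def2-SVP in the gas phase. The second gives a 14.8 kcal/mol barrier in electronic energy above the separated molecules at M06-2X/6-311+G(d,p)//B3LYP-D3(BJ)/def2-SVP in the gas phase. The third gives a 15.7 kcal/mol barrier in electronic energy above the separated molecules at ωB97M-V/def2-TZVP//B3LYP-D3(BJ)/def2-SVP in the gas phase.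

One thing remains to be asked: what separates the two sides of the step, once `ClC1=C[C@@H]2C[C@H]1[C@H](c1ncco1)O2` has formed? The geometry's own level gives a reaction energy that comes to -10.4 kcal/mol in electronic energy between the separate, relaxed molecules of the two sides at B3LYP-D3(BJ)/def2-SVP in the gas phase. The first single point gives a reaction energy that comes to -10.5 kcal/mol in electronic energy between the separate, relaxed molecules of the two sides at B3LYP-D3(BJ)/6-31G(d)//B3LYP-D3(BJ)/def2-SVP in the gas phase. The second gives a reaction energy that comes to -13.7 kcal/mol in electronic energy between the separate, relaxed molecules of the two sides at M06-2X/6-311+G(d,p)//B3LYP-D3(BJ)/def2-SVP in the gas phase. The third gives a reaction energy that comes to -13.5 kcal/mol in electronic energy between the separate, relaxed molecules of the two sides at ωB97M-V/def2-TZVP//B3LYP-D3(BJ)/def2-SVP in the gas phase.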